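`COC(=O)[C:7](C#N)=[N+:1]=[N-:9].C[C:5]#[C:2]Br`

The ring in which the bonds change holds five reacting atoms at the saddle point: C7, N1, N9, C5 and C2. The step as drawn is `COC(=O)[C:7](C#N)=[N+:1]=[N-:9].C[C:5]#[C:2]Br>>COC(=O)[C@@:7]1(C#N)[N:1]=[N:9][C:5](C)=[C:2]1Br`. The step drawn here, read from left to right, is a 1,3-dipolar cycloaddition of a diazo compound to an alkyne.

The diazo compound is `COC(=O)[C:7](C#N)=[N+:1]=[N-:9]`. Its carbon, C7, bears a methyl ester group, joined through the carbonyl carbon, and a cyano group, joined through the nitrile carbon. C7 has a double bond to N1, and N1 has a double bond to N9; the formal charges are drawn as plus on N1 and minus on N9. The alkyne is `C[C:5]#[C:2]Br`, in which a triple bond joins C5 and C2. C5 bears a methyl group and C2 bears a bromine atom.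

Two bonds form between the two molecules. C7-C2 is a new bond that joins the diazo carbon to the carbon bearing bromine. N9-C5 is a new bond that joins the terminal nitrogen to the carbon bearing the methyl group. In the same step, C7-N1 drops to a single bond and C2-C5 drops to a double bond. N1-N9 is drawn as a double bond on both sides of the arrow. The bonds to the ester group, the cyano group, the methyl group and the bromine atom are drawn unchanged.

The product, `COC(=O)[C@@:7]1(C#N)[N:1]=[N:9][C:5](C)=[C:2]1Br`, is drawn without formal charges and contains a new five-membered ring. In that ring, C7 is a saturated carbon with four different substituents and one defined configuration, the two nitrogens share a double bond, and C2 and C5 share the carbon-carbon double bond while keeping the bromine atom and the methyl group.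

In this class two molecules meet at the saddle point; level, geometries and harmonic frequencies: B3LYP-D3(BJ)/def2-SVP; ideal gases, 298.15 K, 1 atm each; barriers count from the separated molecules. The Gibbs free energy of activation is the electronic barrier plus the changes in zero-point energy and thermal enthalpy, plus the entropy term, which is minus the temperature times the change in entropy. In electronic energy 17.3 kcal/mol, in free energy 29.3 kcal/mol: this reaction's correction comes to +12.0 kcal/mol. The entropy term alone comes to +11.8 kcal/mol: at the saddle point two molecules move as one unit, and free motion has turned into vibration. 227 reactions counted for the class: a median correction of +12.8 kcal/mol, four in five between +11.6 kcal/mol and +14.4 kcal/mol; here it lies inside that range. What to try on a further reaction of the class: add 12.8 kcal/mol, allow a margin of 1.6 kcal/mol; at least four cases in five stayed inside that. 17.3 kcal/mol plus 12.8 kcal/mol makes 30.1 kcal/mol; computed: 29.3 kcal/mol; the gap, 0.8 kcal/mol, lies inside the margin.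

How often such an estimate holds was counted on some computed cases of the class; for further cases it may hold less often.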